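When `O=[C:6]=[C:8](F)F` meets `CC(C)[C:3]#[C:2]C`, which of the two alkyne carbons ends up bonded to the carbonyl carbon? Read the two partners atom by atom. In the ketene, C6 is the carbonyl carbon, double-bonded to oxygen on one side and to C8 on the other, and C8 carries the two fluorine atoms. In the alkyne, C3, the heavier-group carbon, carries the isopropyl group; C2, the lighter-group carbon, carries the methyl group; and a triple bond joins the two. Each partner offers two carbons to a new ring, and the product on either side of the fork is a four-membered ring with a carbonyl group in it. There are two ways to pair these carbons, and the two paths take their names from the pairing.

The heavier-group carbon to carbonyl carbon path is drawn as `O=[C:6]=[C:8](F)F.CC(C)[C:3]#[C:2]C>>CC(C)[C:3]1=[C:2](C)[C:8](F)(F)[C:6]1=O`. On it, C6-C3 forms and C8-C2 forms, which gives `CC1=C(C(C)C)C(=O)C1(F)F`: the isopropyl-bearing carbon is bonded to the carbonyl carbon, and the methyl-bearing carbon is bonded to the carbon with the two fluorine atoms. The lighter-group carbon to carbonyl carbon path is drawn as `O=[C:6]=[C:8](F)F.CC(C)[C:3]#[C:2]C>>CC(C)[C:3]1=[C:2](C)[C:6](=O)[C:8]1(F)F`. On it, C6-C2 forms and C8-C3 forms, which gives `C[C:2]1=[C:3](C(C)C)[C:8](F)(F)[C:6]1=O`, where the two alkyl groups have exchanged their places on the ring. On both paths the C8-C6 bond drops to a single bond and the C3-C2 bond drops to a double bond. The four ring atoms are common to both; the pairing alone differs.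

By bond order is meant the Wiberg bond order in the IAO basis, at B3LYP-D3(BJ)/def2-SVP. Three things stay open. How far have the two new bonds come at each transition state, and does one run ahead of the other? What barrier does each path have? And do the two products differ in energy?

Begin with the pairing of C6 and C3, where the optimised structure has C8-C2 at 2.76 Å and C6-C3 at 1.94 Å at the transition state of the heavier-group carbon to carbonyl carbon path. Which of the two bonds has come further there? At the transition state of the heavier-group carbon to carbonyl carbon path, C6-C3 is further along than C8-C2. Now the other pairing, of C6 and C2, where the calculation has C8-C3 at 2.75 Å and C6-C2 at 1.93 Å at the transition state of the lighter-group carbon to carbonyl carbon path. The same question applies to this structure. C6-C2 is further along than C8-C3 at the transition state of the lighter-group carbon to carbonyl carbon path.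

Next come the barriers of the two paths. For the energies from here on, unless the sentence names something else, read every energy as electronic energy at ωB97M-V/def2-TZVP on geometries from B3LYP-D3(BJ)/def2-SVP in the gas phase and every barrier as measured from the separated molecules. Going from the lighter-group carbon to carbonyl carbon path to the heavier-group carbon to carbonyl carbon path raises the barrier in electronic energy above the separated molecules at ωB97M-V/def2-TZVP//B3LYP-D3(BJ)/def2-SVP in the gas phase by 1.1 kcal/mol, from 1.4 kcal/mol to 2.5 kcal/mol. For the fork as a whole, the lighter-group carbon to carbonyl carbon path is favoured over the heavier-group carbon to carbonyl carbon path, of the paths computed.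

The third question concerns the two rings themselves, each with its own arrangement of groups. The reaction energy in electronic energy between the separate, relaxed molecules of the two sides at ωB97M-V/def2-TZVP//B3LYP-D3(BJ)/def2-SVP in the gas phase on the lighter-group carbon to carbonyl carbon path, -75.7 kcal/mol, and that on the heavier-group carbon to carbonyl carbon path, -76.1 kcal/mol, are about the same.

What, then, sets the two transition states apart? Where on each path does the saddle point stand? The transition state is early in both paths. And how do the two compare in the progress of their forming bonds? The two paths are about the same in the mean share of their change in bond order that the two forming bonds have made and the synchronicity, all at the transition state.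

A last question remains: what do the two barriers look like at the level used for the geometries? The barrier in electronic energy above the separated molecules at B3LYP-D3(BJ)/def2-SVP in the gas phase on the lighter-group carbon to carbonyl carbon path, -2.3 kcal/mol, and that on the heavier-group carbon to carbonyl carbon path, -1.7 kcal/mol, are about the same.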